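The bonds to be made and broken are read from the reaction `C[C:5]1=[C:8](c2ccc(C(F)(F)F)cc2)[CH2:4][C:7](=O)[O:1][CH2:6]1>>C[C:5]([C:8](c1ccc(C(F)(F)F)cc1)=[CH2:4])=[CH2:6].O=[C:7]=[O:1]`: C4-C7 and C6-O1 break, C4-C8, C5-C6 and O1-C7 each rise to a double bond, and C5-C8 drops to a single bond. The step drawn here, read from left to right, is a retro-hetero-Diels-Alder loss of carbon dioxide from a 3,6-dihydro-2-pyranone to a diene.

The reactant, `C[C:5]1=[C:8](c2ccc(C(F)(F)F)cc2)[CH2:4][C:7](=O)[O:1][CH2:6]1`, is a six-membered ring of five carbon atoms and one oxygen atom. Starting at the ring oxygen O1, the ring runs through C7, C4, C8, C5 and C6 and returns to O1. C7 is the carbonyl carbon of a cyclic ester: it bears an exocyclic oxygen through a double bond and has single bonds to O1 and C4. C4 is a methylene group between C7 and C8. C8 and C5 carry the one carbon-carbon double bond of the ring. C6 is a second methylene group, set between C5 and O1.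

The substituents stand on the two alkene carbons. C5 bears a methyl group, and C8 bears a phenyl ring with a trifluoromethyl group in the para position. Neither C5 nor C8 carries a hydrogen atom. C4 and C6 each carry two hydrogen atoms and no other substituent. The aryl group therefore stands next to C4, on the side of the ring where the carbon-carbon bond breaks, and the methyl group stands next to C6, on the side where the carbon-oxygen bond breaks.

The two breaking bonds lie on opposite sides of the ring, and they divide its six atoms into two sets. One set is C7 and O1, which leave with the exocyclic oxygen as carbon dioxide, `O=[C:7]=[O:1]`. In that linear molecule, C7 has a double bond to each of its two oxygen atoms, and O1 is now a terminal atom. The other set is the chain C4, C8, C5 and C6, which becomes the diene `[CH2:6]=[C:5](C)[C:8](=[CH2:4])c1ccc(C(F)(F)F)cc1`. Its two methylene ends are C4 and C6, and its two double bonds, C4-C8 and C5-C6, are joined through the single bond C5-C8. The methyl group stays on C5 and the aryl group stays on C8, and none of the bonds within these groups changes. One molecule enters the step and two leave it.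

At B3LYP-D3(BJ)/def2-SVP in the gas phase: electronic energies, counted from the minimum at the reactant end of the path; a bond's progress is the share made of its change in Wiberg bond order between the path's two ends. 38.2 kcal/mol is the barrier, -0.5 kcal/mol the reaction energy. The saddle point has C4-C7 at 1.72 Å (bond order 0.66) and C6-O1 at 2.25 Å (bond order 0.26). On the mean the two breaking bonds have come 52% of their way at the saddle point; the 409 steps of its class computed alike show a median of 53%, eight of ten between 50% and 56%: this step lies inside that span. Up to a reaction energy of -0.4 kcal/mol, their median, these steps make up the half with the lower reaction energies, with saddle points at a median of 53%; the other half at 54%: within a point of each other: in this class the two halves do not part; this step is of the half with the lower reaction energies. Three classes, computed alike and ordered by their median reaction energies, each with that median and, behind it, the median of how far the bonds have come at its saddle points: 205 steps of the kind a 1,3-dipolar cycloaddition of a nitrile sulfide to an alkyne: -75.4 kcal/mol, 18%; 97 steps of the kind a transfer of two hydrogens from an amine borane to a carbonyl group: -15.3 kcal/mol, 38%; this step's own class, 409 steps: -0.4 kcal/mol, 53%. In 0 of every 100 steps of this step's class the bond that stands in C4-C7's place is further along at the saddle point than the one in C6-O1's, in 100 the other way round; in 0 the two are level or no call can be made; in this step C6-O1 is the further along. In this step's class the bonds have come within 3 points of the class's median in eight of ten or more of the steps: so much to allow for on a next step of the class.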